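Here is the step as drawn, so read it with me atom by atom: `C1[C@H]([C@@H](OC(=O)c2[c:7]c(c(O)c(O)c2)OC[CH:2]=[CH2:3])Cc2ccccc12)O>>[CH2:3][C@H:2]1COc2c(c(O)cc([c:7]21)C(=O)O[C@H]1Cc2ccccc2C[C@H]1O)O`. What surrounds C7? This ring carbon carries the unpaired electron, and it has two ring neighbours: one bears the ester group, the other an ether oxygen with the allyl group on it. Two hydroxyl groups sit further round the ring. And C2? It carries one hydrogen, the methylene attached to that oxygen, and a double bond to C3, a terminal methylene. Walk from C7 through the neighbouring ring carbon, the oxygen and the methylene and you reach C2, so both reacting atoms belong to one molecule.

The change drawn is an attack of an aryl radical on an allyl group that closes a five-membered ring.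

What has to change? C2-C7 forms, and C3-C2 becomes single. The unpaired electron sits on C7 in the reactant and on C3 in the product.

So you have two questions about geometry. How close are C2 and C7 at the saddle point, and what does C3-C2 look like there? The drawn reactant has C3-C2 at 1.33 Å at the reactant end of the path. The saddle point shows a C2-C7 distance of 2.31 Å at the transition state, alongside a C3-C2 distance of 1.34 Å in the transition structure. In the product you find a C2-C7 length of 1.53 Å in the path's last minimum, alongside a C3-C2 distance of 1.48 Å at the product end.

Now for the energies. Note that the zero is the minimum on the reactant side, in gas-phase electronic energy. The origin of both geometries and energies is the neural network potential OrbMol v2.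

How high is the climb? This step has a barrier that comes to 2.7 kcal/mol. And where does it finish? The calculation puts it at a reaction energy that comes to -31.0 kcal/mol from start to end of the path. A single starting conformer underlies the barrier. The potential imitates ωB97M-V/def2-TZVPD.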